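Notes to self on this step, reaction as drawn: `Fc1ccc([C:5]#[N+:1][CH2-:2])cc1.NC(=O)[CH:9]=[CH2:7]>>NC(=O)[C@@H:9]1[C:5](c2ccc(F)cc2)=[N:1][CH2:2][CH2:7]1`.

Bonds to make: C5-C9 and C2-C7, so two bonds form. Bonds to break outright: none in the drawing. C9-C7 drops to a single bond. The partners are the nitrile ylide `[CH2-:2][N+:1]#[C:5]c1ccc(F)cc1`, which supplies the chain C5, N1, C2, and the alkene `[CH2:7]=[CH:9]C(N)=O`, which supplies C9 and C7. The product is `NC(=O)[C@H]1CCN=C1c1ccc(F)cc1`.

The step drawn here, read from left to right, is a 1,3-dipolar cycloaddition of a nitrile ylide to an alkene.

Now atom by atom, starting with the ylide. N1 holds the formal plus charge and C2 the formal minus charge. C2 is a plain methylene end, with two hydrogens and no other group on it. C5 bears a para-fluorophenyl group, the one substituent on the ylide, with the fluorine on the ring carbon opposite the point of attachment to C5.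

On to the alkene. C7 is the terminal methylene carbon, again with two hydrogens and no other group. C9 bears one hydrogen and the primary amide group, attached through the carbonyl carbon of that group.

So each partner has one substituted reacting carbon and one methylene end. The new C5-C9 bond joins the aryl-bearing carbon to the amide-bearing carbon, and the new C2-C7 bond joins the two methylene ends.

Walking round the product: C5, N1, C2, C7, C9 and back to C5, a five-membered ring. C5 still carries its aryl group and is now an imine carbon, double-bonded to the ring nitrogen N1. C2 and C7 are neighbouring ring methylene carbons. C9 carries the amide group and a hydrogen, and it is the one stereocentre in the product, drawn with a defined configuration. The formal charges of the ylide are gone, and the product is drawn neutral. The amide group and the fluorinated aryl ring are drawn alike on both sides of the arrow.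

The calculated transition state is s-cis: the non-reacting carbonyl group on C9 has its oxygen on the same side of its bond to C9 as the double bond C9-C7.

Counted from the complex of the two partners, the energies are electronic, at B3LYP-D3(BJ)/def2-SVP in the gas phase; how far a bond has come is measured by the share made of its change in Wiberg bond order from end to end of the path. 6.4 kcal/mol up to the saddle point, -62.2 kcal/mol from end to end of the path. At the saddle point C5-C9 measures 2.54 Å (bond order 0.15) and C2-C7 measures 2.41 Å (bond order 0.27). At the saddle point the two forming bonds have come 21% of their way on the mean; its class, 171 steps computed alike, has a median of 23%, with eight of ten from 17% to 27%: this step lies inside that span. Cut in two at their median reaction energy, -61.9 kcal/mol, these steps part so: the more downhill half has its saddle points at a median of 22%, the other half at 24%: in this class the bonds have come less far at the saddle points of the more downhill steps; this step is of the more downhill half. Its class beside two others computed alike, in the order of their median reaction energies; each gives that median and the median of how far the bonds have come at the saddle points: this step's class, 171 steps: -61.9 kcal/mol, 23%; a transfer of two hydrogens from an amine borane to a carbonyl group, 235 steps: -17.5 kcal/mol, 38%; a sulfoxide syn elimination, 70 steps: +1.4 kcal/mol, 50%. On a next step of this step's class allow for 6 points to either side of the class's median: eight of ten or more of its steps lie within that; less far the more downhill that next step is. B3LYP-D3(BJ)/def2-SVP puts this step's reaction energy too high: on the same geometries ωB97M-V/def2-TZVP gives -69.4 kcal/mol. At ωB97M-V/def2-TZVP the median reaction energy for this step's class would be about -70 kcal/mol in place of -61.9 kcal/mol. At ωB97M-V/def2-TZVP the median reaction energy for the sulfoxide syn elimination would be about +10 kcal/mol in place of +1.4 kcal/mol.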